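Which bonds have to be made and broken between the labelled atoms of `CC(=O)[N-:7]/[N+:9](C)=[N:6]/C.CO[C:5](C)=[CH2:4]>>CO[C@@:5]1(C)[N:6](C)[N:9](C)[N:7](C(C)=O)[CH2:4]1`, and how high is the barrier of this step? The step drawn here, read from left to right, is a 1,3-dipolar cycloaddition of an azimine to an alkene.

Two bonds have to be made, N6-C5 and N7-C4. N6-N9 drops to a single bond, C5-C4 drops to a single bond, and no bond breaks outright. The azimine `C/[N:6]=[N+:9](\C)[N-:7]C(C)=O` is a chain of three nitrogens. N7, at one end, carries the formal negative charge and an acetyl group, attached through its carbonyl carbon. N9, in the middle, carries the formal positive charge and a methyl group. N6, at the other end, is joined to N9 by the double bond and bears a methyl group of its own. The alkene `[CH2:4]=[C:5](C)OC` has two different ends. C4 is a methylene end, with two hydrogens and no other substituent. C5 bears a methoxy group, attached through oxygen, and a methyl group. The pairing is fixed by the drawn product: the methyl-bearing N6 bonds to the methoxy-bearing C5, and the acetyl-bearing N7 bonds to the methylene carbon C4. The transition state of this step has the exo shape. Endo and exo go by the alkene's methyl group here, and not by its ether group. The product `CO[C@:5]1(C)[CH2:4][N:7](C(C)=O)[N:9](C)[N:6]1C` contains all the atoms of both reactants and is new in its five-membered ring, three nitrogens in a row closed by two carbons. It carries no formal charges, and C5 now bears methoxy, methyl, N6 and C4 as a stereocentre.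

Gas phase, electronic energies, barriers from the separated molecules; the geometries come from B3LYP-D3(BJ)/def2-SVP. 20.4 kcal/mol at M06-2X/def2-TZVP, 19.7 kcal/mol at ωB97M-V/def2-TZVP: this step's barrier moves by -0.7 kcal/mol between the two. Among the 162 steps of its class computed alike the median move is -0.6 kcal/mol; between -1.4 kcal/mol and +0.2 kcal/mol lie eight of ten: this step lies inside that span. In eight of ten or more of these steps the class's median, added to the barrier at M06-2X/def2-TZVP, gave the barrier at ωB97M-V/def2-TZVP to within 0.8 kcal/mol: on a next step of the class computed alike allow for that much. This step's own sum, 19.8 kcal/mol, misses its barrier at ωB97M-V/def2-TZVP by 0.1 kcal/mol: within the allowance; taken as it is, the barrier at M06-2X/def2-TZVP misses that at ωB97M-V/def2-TZVP by 0.7 kcal/mol; this step is itself among the 162 steps counted.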